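On the left of `O=[S@:2](c1ccc(Cl)cc1)[O:5][CH2:1][CH:9]=[CH2:8]>>O=[S:2](c1ccc(Cl)cc1)([CH2:8][CH:9]=[CH2:1])=[O:5]`, S2 carries a doubly bonded oxygen, a chlorophenyl ring with its chlorine para to sulfur, and O5, and it is drawn as a stereocentre. As drawn, from left to right, this step is a [2,3] rearrangement of an allyl sulfinate to an allyl sulfone. O5 links S2 to C1, a methylene carbon joined to C9; C9 bears one hydrogen and is double-bonded to C8, a terminal methylene. Two drawn bonds change outright: C8-S2 forms and C1-O5 breaks. At the saddle point the reacting atoms form a ring of five atoms: S2, O5, C1, C9 and C8. In the drawing, C8-C9 drops to a single bond, C9-C1 rises to a double bond and O5-S2 rises to a double bond. The product `[CH2:1]=[CH:9][CH2:8][S:2](=O)(=[O:5])c1ccc(Cl)cc1` is a sulfone with a new carbon-sulfur link at C8, and C1 is now the terminal methylene. S2 there bears two alike oxygens and is achiral. The geometries come from B3LYP-D3(BJ)/def2-SVP; the barriers, electronic energies in the gas phase, count from the reactant at its lowest located minimum. From B3LYP/def2-SVP to B3LYP-D3(BJ)/def2-SVP this step's barrier goes from 35.6 kcal/mol to 35.3 kcal/mol: by -0.3 kcal/mol. Of its class 98 steps are computed alike: for them that move has a median of -1.2 kcal/mol, and eight of ten lie between -2.2 kcal/mol and +0.3 kcal/mol: this step lies inside that span. Here the allowance outweighs the class's median move, -1.2 kcal/mol; on a next step computed alike the B3LYP/def2-SVP barrier and the class's median together estimate the barrier that B3LYP-D3(BJ)/def2-SVP would give, allowance 1.5 kcal/mol: no fewer than eight of ten counted steps lay within the allowance. Before anything is added, this step's two barriers stand 0.3 kcal/mol apart; the sum with the median, 34.4 kcal/mol, is 0.9 kcal/mol off, within the allowance; here the barrier at B3LYP/def2-SVP taken as it is lies nearer than the sum. This step is itself among the 98 steps counted.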